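The groups at the reacting atoms can be read straight off the labelled drawing: `C/[N:3]=[CH:7]/[CH:6]=[C:1](/CC#N)[O:8][C:5](C)=O>>C[N:3](/[CH:7]=[CH:6]\[C:1](CC#N)=[O:8])[C:5](C)=O`. The step drawn here, read from left to right, is a 1,5-shift of an acyl group from oxygen to nitrogen. The reactant is an open chain of five atoms, N3, C7, C6, C1 and O8, with an acetyl group on O8. C5 is the carbonyl carbon of that acetyl group, bonded to O8 and to a methyl group. N3 carries a second methyl group and is double-bonded to C7. C7 and C6 each carry one hydrogen, and C6 is double-bonded to C1. C1 carries O8 and a cyanomethyl group, a methylene joined to a cyano group. In the step, N3-C5 forms and O8-C5 breaks. Along the chain, N3-C7 drops to a single bond, C7-C6 rises to a double bond, C6-C1 drops to a single bond, and C1-O8 rises to a double bond. The product is an amide at N3, whose nitrogen carries the acetyl group, the methyl group and C7. O8 is the oxygen of a ketone at C1, and the cyanomethyl group stands on that ketone carbon. Every barrier is taken from the reactant at its lowest located minimum; a solvent model enters by single points alone, on the geometries optimised in the gas phase; barriers are told in electronic energy, at B3LYP-D3(BJ)/def2-SVP. For this step the calculation gives a barrier of 8.0 kcal/mol in the gas phase and of 7.0 kcal/mol in a conductor-like polarizable continuum model of toluene: a change of -1.0 kcal/mol. Taking the 155 counted steps of the class together, the median of the shifts is -0.9 kcal/mol, and -1.5 kcal/mol to -0.2 kcal/mol is the span of eight in ten; this step is one of the counted; it lies within that span. Should a further step of the class come up, to get the barrier in the conductor-like model of toluene, take 0.9 kcal/mol off the one in the gas phase; the margin that goes with the estimate is 0.7 kcal/mol, the farthest that the span runs from its median; the margin speaks of the shift alone and leaves open whether the continuum model is right; the margin of this class is larger than half of its median shift (0.7 kcal/mol against 0.9 kcal/mol): in eight of ten counted steps the barrier shifts the same way, by -1.5 kcal/mol at one end and -0.2 kcal/mol at the other. Taking this step as the case, 8.0 kcal/mol less 0.9 kcal/mol is 7.1 kcal/mol; in the conductor-like model of toluene the calculation finds 7.0 kcal/mol, a distance of 0.1 kcal/mol, inside the margin; with nothing taken off the gap would be 1.0 kcal/mol.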